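`[CH:6]#[N+:4][O-:3].CCS(=O)(=O)[C:2]#[N:9]>>CCS(=O)(=O)[c:2]1[o:3][n:4][cH:6][n:9]1`

`FC(F)(F)[C:6]#[N+:4][O-:3].CCS(=O)(=O)[C:2]#[N:9]>>CCS(=O)(=O)[c:2]1[o:3][n:4][c:6](C(F)(F)F)[n:9]1`

Each of the two reactions drawn here, read from left to right, is a 1,3-dipolar cycloaddition of a nitrile oxide to a cyano group.

In both the hydrogen member and the trifluoromethyl member the partner is the same: a cyano group, C2 triply bonded to N9, with C2 attached to the sulfur of an ethylsulfonyl group. The other reactant in each is a nitrile oxide, in which C6 is triply bonded to N4 and N4 is singly bonded to O3, with a formal positive charge on N4 and a formal negative charge on O3. The same two new bonds arise in each reaction: C6-N9 forms between the nitrile oxide carbon and the cyano nitrogen, and O3-C2 forms between the oxygen and the cyano carbon. C6-N4 and N9-C2 each drop from a triple bond to a double bond as drawn, and every atom of both reactants stays in the product. The one group that is changed sits on C6, directly on an atom that gains a new bond: a hydrogen atom in the hydrogen member, a trifluoromethyl group in the trifluoromethyl member. The products are oxadiazoles, rings of five atoms running C2, O3, N4, C6, N9, neutral as drawn, with the ethylsulfonyl group on C2 and the changed group on C6.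

For either member a barrier is the height above the separated molecules; the level B3LYP-D3(BJ)/def2-SVP and the gas phase hold for every barrier here; no lower barrier is named where the two lie within 1.0 kcal/mol; the geometries come from B3LYP-D3(BJ)/def2-SVP for both kinds of energy, the harmonic frequencies from the same level; to get the zero-point-corrected energy, the harmonic vibrations' zero-point energy is added to the electronic energy. For the hydrogen member the barrier in electronic energy is 7.5 kcal/mol, for the trifluoromethyl member it is 7.2 kcal/mol: the two lie 0.3 kcal/mol apart, too close to call. The hydrogen member's barrier stands at 9.1 kcal/mol and the trifluoromethyl member's at 7.8 kcal/mol in the zero-point-corrected energy, a gap of 1.3 kcal/mol with the trifluoromethyl member as the lower. The hydrogen member's barrier moves by +1.6 kcal/mol from electronic energy to the zero-point-corrected energy, the trifluoromethyl member's by +0.6 kcal/mol; the gap between the two, counted as the trifluoromethyl member's barrier less the hydrogen member's, changes from -0.3 kcal/mol to -1.3 kcal/mol, by 1.0 kcal/mol. With 60 pairs of 45 reactions of this class counted, a barrier's move has a median size of 0.8 kcal/mol, a gap's move one of 0.3 kcal/mol, and eight of ten gaps move by no more than 0.6 kcal/mol; where the gap is called in electronic energy, in 44 pairs, the order holds in the zero-point-corrected energy in 44, turns in none and is too close to call in none; the count holds this pair too. If a further pair of this class is in question, the estimate of the gap in the zero-point-corrected energy is the gap in electronic energy, to within 0.6 kcal/mol in eight cases of ten; the barriers themselves move at least twice as far: 0.8 kcal/mol in the median against 0.3 kcal/mol; these numbers are on the change of the kind of energy alone, not on how true the harmonic treatment is. This pair's own move of the gap, 1.0 kcal/mol, lies beyond the 0.6 kcal/mol of eight in ten; in electronic energy the two are too close to call; in the zero-point-corrected energy the trifluoromethyl member has the lower barrier.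

How often such an estimate holds was counted on some computed cases of the class; for further cases it may hold less often.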